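The bonds to be made and broken, by their labels, come off this drawing: `C[C:8]#[N+:5][O-:7].CN(C)[C:2]#[N:1]>>CN(C)[c:2]1[o:7][n:5][c:8](C)[n:1]1`. The step drawn here, read from left to right, is a 1,3-dipolar cycloaddition of a nitrile oxide to a cyano group. To make: C8-N1 and O7-C2, two new bonds, and nothing is drawn as breaking outright. The left molecule is the nitrile oxide: a methyl group on C8, C8 triple-bonded to N5, N5 formally positive, O7 formally negative and bonded to N5 alone. The right molecule has the cyano group, C2 triple-bonded to N1, with C2 also bearing a dimethylamino group and N1 bearing nothing else. In the product, C8-N5 and N1-C2 are each drawn double, and the formal charges are gone. The product is an oxadiazole, a five-membered ring running C2, O7, N5, C8, N1. Each barrier stands above the separated molecules; every barrier here is an electronic energy at B3LYP-D3(BJ)/def2-SVP; every structure stays as optimised in the gas phase; a solvent model changes the energy alone. This step's barrier is 9.8 kcal/mol in the gas phase and 15.1 kcal/mol in a conductor-like polarizable continuum model of acetonitrile: the change of medium shifts the barrier by +5.3 kcal/mol. Across the 66 steps counted in this class, this change of medium moves the barrier by +3.7 kcal/mol in the median; +2.7 kcal/mol to +5.1 kcal/mol covers eight of ten steps; this step is one of the counted; it lies above that span. When a further step of the class is taken up, the barrier in the conductor-like model of acetonitrile is estimated as the one in the gas phase plus 3.7 kcal/mol, plus or minus 1.4 kcal/mol, the span's greatest distance from the median; the margin is on the shift alone, not on how true the continuum model is. On the present step 9.8 kcal/mol plus 3.7 kcal/mol comes out at 13.5 kcal/mol; in the conductor-like model of acetonitrile the calculation finds 15.1 kcal/mol, so that 1.6 kcal/mol lies between the two, outside the margin; the barrier in the gas phase, left as it is, lies 5.3 kcal/mol from the value computed in the conductor-like model of acetonitrile.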